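Start with the two partners as drawn. The nitrone `CC[N+:8](=[CH2:9])[O-:5]` has an ethyl group on its nitrogen N8, a bare methylene end at C9, and a formal negative charge on its oxygen O5, with the formal positive charge on N8. The alkyne `COC(=O)CC[C:2]#[CH:3]` is terminal: C3 bears a single hydrogen, and C2 bears a chain that ends in a methyl ester. The ester group sits on neither reacting atom, and two methylene groups stand between it and C2.

Each end of the nitrone has to find one end of the triple bond, and there are two ways to pair them. In one, C9 bonds to C3 and O5 bonds to C2, which puts the chain-bearing carbon on oxygen in the product: `CC[N+:8](=[CH2:9])[O-:5].COC(=O)CC[C:2]#[CH:3]>>CC[N:8]1[CH2:9][CH:3]=[C:2](CCC(=O)OC)[O:5]1`. This is the substituted carbon at oxygen path. In the other, C9 bonds to C2 and O5 bonds to C3: `CC[N+:8](=[CH2:9])[O-:5].COC(=O)CC[C:2]#[CH:3]>>CC[N:8]1[CH2:9][C:2](CCC(=O)OC)=[CH:3][O:5]1`. This is the substituted carbon at carbon path. Two new bonds form on each path, and on each C9-N8 drops to a single bond and C2-C3 drops from a triple to a double bond. Both close a five-membered ring holding N8, O5, C9 and the two alkyne carbons, and the products differ in where the ester chain stands on that ring.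

The forecaster mistook C9 for the more nucleophilic end of the nitrone, which is in fact the oxygen O5. It expected the terminal carbon C3 to be the more exposed and more electrophilic end of the alkyne, though that polarity is probably mistaken, as an alkyl chain usually makes the terminal carbon the more nucleophilic end. From those premises, the forecaster argued that pairing C9 with C3 would give the better orbital match. It also thought that the chain would be better placed next to the small oxygen than next to the forming carbon-carbon bond. The forecaster judged that the bare methylene end would keep the penalty on the other path small, and it expected the remote ester group to do little to sharpen the bias. The forecaster expected that the substituted carbon at oxygen path would have the lower barrier, and it guessed a figure for the gap between the two paths.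

The level is ωB97M-V/def2-TZVP//B3LYP-D3(BJ)/def2-SVP in the gas phase, the energies are given in electronic energy and a barrier is counted from the separated molecules, unless something else is named. On the two barriers, the blind forecast that the substituted carbon at oxygen path would have the lower barrier holds: the barrier in electronic energy above the separated molecules at ωB97M-V/def2-TZVP//B3LYP-D3(BJ)/def2-SVP in the gas phase on the substituted carbon at carbon path, 14.2 kcal/mol, is higher than that on the substituted carbon at oxygen path, 10.0 kcal/mol. The blind forecast of 2.5 kcal/mol for the gap by which the substituted carbon at oxygen path would lie below the other, both barriers taken in electronic energy above the separated molecules at ωB97M-V/def2-TZVP//B3LYP-D3(BJ)/def2-SVP in the gas phase, came out 1.7 kcal/mol too small, which counts as a hit.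

Now to the saddle points themselves. On both paths the reacting atoms form a ring of five atoms at the transition state. Take the route with the chain-bearing carbon on oxygen: its optimised structure shows 2.13 Å for C9-C3 and 2.23 Å for O5-C2 at the transition state of the substituted carbon at oxygen path. The rival route shows 2.16 Å for C9-C2 and 2.11 Å for O5-C3 at the transition state of the substituted carbon at carbon path.

With both structures in view, the substituted carbon at oxygen path is favoured over the substituted carbon at carbon path, of the paths computed. Between the two, the barrier in electronic energy above the separated molecules at ωB97M-V/def2-TZVP//B3LYP-D3(BJ)/def2-SVP in the gas phase of the substituted carbon at oxygen path lies 4.2 kcal/mol below that of the substituted carbon at carbon path.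

How far have the new bonds come at these saddle points? By bond order is meant the Wiberg bond order in the IAO basis, at B3LYP-D3(BJ)/def2-SVP. On that measure, the mean share of their change in bond order that the two forming bonds have made at the transition state of the substituted carbon at carbon path, 33%, and that at the transition state of the substituted carbon at oxygen path, 31%, are about the same. As for the place of the saddle point along each path, the transition state is early in both paths. Then the synchronicity: the synchronicity at the transition state of the substituted carbon at oxygen path, 0.82, is smaller than that at the transition state of the substituted carbon at carbon path, 0.91.

The two products come next: the reaction energy in electronic energy between the separate, relaxed molecules of the two sides at ωB97M-V/def2-TZVP//B3LYP-D3(BJ)/def2-SVP in the gas phase on the substituted carbon at carbon path, -48.6 kcal/mol, is higher than that on the substituted carbon at oxygen path, -52.7 kcal/mol. Last, a second pair of barriers: the barrier in electronic energy above the separated molecules at B3LYP-D3(BJ)/def2-SVP in the gas phase on the substituted carbon at oxygen path, 2.9 kcal/mol, is lower than that on the substituted carbon at carbon path, 8.4 kcal/mol.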